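We start with what the drawing itself gives us, and we put the cyclopropyl case on the board: `C1CC1/[CH:7]=[CH:6]/[CH:2]=[CH2:5].O=C[C:8](F)=[CH2:9]>>O=C[C@@:8]1(F)[C@@H:7](C2CC2)[CH:6]=[CH:2][CH2:5][CH2:9]1`. The dienophile `[CH2:9]=[C:8](F)C=O` carries a fluorine and a formyl group on C8, and its other alkene carbon, C9, is a bare methylene end. The diene `[CH2:5]=[CH:2]/[CH:6]=[CH:7]/C1CC1` has a bare methylene end at C5 and the cyclopropyl ring at its other terminus, C7. Two bonds form, C5-C9 and C7-C8.

Now we make our one change. The second diene, `[CH2:5]=[CH:2]/[CH:6]=[CH:7]/OC(C)=O`, has an acetoxy group on C7 in place of the ring, and everything else stays as drawn. The group that varies sits directly on an atom that gains a bond.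

What should that swap do? The forecaster reasoned that C7 should carry a share of positive character at the transition state and that a donor there would help. It reasoned that the acetyl carbonyl would pull on the oxygen lone pair and that the oxygen would withdraw from C7 as well. The forecaster thought that the cyclopropyl ring would donate through its bent carbon-carbon bonds and that it would have no inductive pull of its own. The forecaster concluded that the cyclopropyl diene would have the lower barrier and that the gap would come to a figure it named.

Unless something else is named, an energy here is an electronic energy at ωB97M-V/def2-TZVP on geometries from B3LYP-D3(BJ)/def2-SVP in the gas phase and a barrier is counted from the separated molecules. On the direction, the blind forecast that the cyclopropyl member would have the lower barrier holds: the barrier in electronic energy above the separated molecules at ωB97M-V/def2-TZVP//B3LYP-D3(BJ)/def2-SVP in the gas phase for the cyclopropyl member, 15.5 kcal/mol, is lower than that for the acetoxy member, 16.9 kcal/mol. The blind forecast of 1.5 kcal/mol for the gap by which the cyclopropyl member would lie below the other, both barriers taken in electronic energy above the separated molecules at ωB97M-V/def2-TZVP//B3LYP-D3(BJ)/def2-SVP in the gas phase, came out 0.1 kcal/mol too large, which counts as a hit. Taking the two members side by side, the barrier in electronic energy above the separated molecules at ωB97M-V/def2-TZVP//B3LYP-D3(BJ)/def2-SVP in the gas phase of the cyclopropyl member lies 1.4 kcal/mol below that of the acetoxy member.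

Let us turn to the two transition states. For what we say about them, the bond orders are of Wiberg's kind, in the IAO basis, at B3LYP-D3(BJ)/def2-SVP. The group sits on C7. Our next question is C7-C8, the new bond at that atom. Here C7-C8 at the transition state of the acetoxy member, 2.64 Å, is shorter than that bond at the transition state of the cyclopropyl member, 2.70 Å. Then we walk to the other end of the diene and take C5-C9, along with the progress of both bonds: the two members are about the same in the C5-C9 distance, the share of its change in bond order that C5-C9 has made and the share of its change in bond order that C7-C8 has made, all at the transition state.

Now we look inside each member. In the cyclopropyl member, C5-C9 at the transition state of the cyclopropyl member, 2.00 Å, is shorter than C7-C8, 2.70 Å, and at the transition state of the cyclopropyl member, C5-C9 is further along than C7-C8. In the acetoxy member, C7-C8 at the transition state of the acetoxy member, 2.64 Å, is longer than C5-C9, 2.02 Å, and C5-C9 is further along than C7-C8 at the transition state of the acetoxy member. Along the path as a whole, the transition state is early in both members.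

We still have to see where the step ends. For the finished rings, the reaction energy in electronic energy between the separate, relaxed molecules of the two sides at ωB97M-V/def2-TZVP//B3LYP-D3(BJ)/def2-SVP in the gas phase for the acetoxy member, -48.1 kcal/mol, is lower than that for the cyclopropyl member, -46.0 kcal/mol.

We close on the same two members again: the barrier in electronic energy above the separated molecules at B3LYP-D3(BJ)/def2-SVP in the gas phase for the cyclopropyl member, 6.7 kcal/mol, is lower than that for the acetoxy member, 8.5 kcal/mol.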